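Which bonds change, and between which labelled atoms, in the step `COc1cccc([C:9]2=[CH:1][C:7](=O)[C@@H:8]2C)c1>>COc1cccc(/[C:9]([CH:1]=[C:7]=O)=[CH:8]\C)c1`? The reactant is a four-membered ring. Its ring atoms, in order, are C9, C1, C7 and C8, and a double bond joins C9 and C1. C9 carries a phenyl ring with a methoxy group in the meta position. C1 carries one hydrogen. C7 is the carbonyl carbon. C8, the stereocentre of the reactant, carries a methyl group and one hydrogen, and it is joined to both C7 and C9. The step drawn here, read from left to right, is an electrocyclic ring opening of a cyclobutenone to a vinylketene. C7-C8 breaks, and the four-membered ring is gone. C7-C1 rises to a double bond, and C7 now carries two double bonds, one to C1 and one to its oxygen: this is the ketene end of the product. C9-C8 rises to a double bond, and in the product the methyl group on C8 stands cis to the aryl ring on C9. C1-C9 drops to a single bond, which links the ketene end to the new alkene. Each barrier stands above the reactant at its lowest located minimum; the geometries are those optimised in the gas phase, and a solvent model enters by single-point energies on them; every barrier here is an electronic energy at B3LYP-D3(BJ)/def2-SVP. From the gas phase to a conductor-like polarizable continuum model of toluene this step's barrier goes from 25.6 kcal/mol to 26.7 kcal/mol: a change of +1.1 kcal/mol. Among the steps counted for the class, 919 in all, a median shift of +0.8 kcal/mol is found, and a span of +0.3 kcal/mol to +1.1 kcal/mol for eight of ten; this step belongs to those counted and lies at the upper edge of that span. As for a further step of this class, the barrier in the gas phase plus 0.8 kcal/mol serves as the estimate of the one in the conductor-like model of toluene; that estimate has a margin of 0.5 kcal/mol, the farthest that the span runs from its median; that margin is on the change of medium alone; with 0.5 kcal/mol of margin on 0.8 kcal/mol, eight cases of ten share the sign of the shift, while its size runs from +0.3 kcal/mol to +1.1 kcal/mol. For the step at hand, 25.6 kcal/mol plus 0.8 kcal/mol gives 26.4 kcal/mol, and the calculation in the conductor-like model of toluene has 26.7 kcal/mol; the two lie 0.3 kcal/mol apart, inside the margin; the barrier in the gas phase, left as it is, lies 1.1 kcal/mol from the value computed in the conductor-like model of toluene.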